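`[CoH:3]<-1(<-[C-]#[O+])(<-[C-:4]#[O+])(<-[C-]#[O+])<-[CH:5](=[CH2:1]1)Cn1cnc2c(c(-c3ccc(Cl)cc3)c(s2)C)c1=O`

The bonds that change in this step all lie at one cobalt centre, which carries the hydride H3 and a side-on alkene of C1 and C5: `[CoH:3]<-1(<-[C-]#[O+])(<-[C-:4]#[O+])(<-[C-]#[O+])<-[CH:5](=[CH2:1]1)Cn1cnc2c(c(-c3ccc(Cl)cc3)c(s2)C)c1=O>>[Co:3](<-[C-]#[O+])([C@H:5](Cn1c(c2c(c(C)sc2nc1)-c1ccc(cc1)Cl)=O)[CH3:1])(<-[C-]#[O+])<-[C-:4]#[O+]`. C1-H3 forms, and Co3-H3 and Co3-C1 pass into an agostic contact. What happens here is a hydride shift from cobalt to the end carbon of a bound alkene. C1 is the terminal methylene carbon of the alkene. The inner carbon C5 carries a methylene link to the ring nitrogen of a thienopyrimidinone, a fused bicycle with a methyl group and a chlorophenyl group on its thiophene ring and a carbonyl group on its pyrimidine ring. Arrows mark ligand atoms that lend electrons to the metal, and arrows from neighbouring carbons stand for one side-on hold. In the starting complex Co3 carries three carbon monoxide ligands, and C4 is the carbon of one of them. At the start C4 stands opposite H3 on Co3, and at the end it stands beside H3. The alkene starts turned across the bond from Co3 to H3 and must line up on the way. In the end form as drawn, C5 is a stereocentre bonded to Co3, and C1 with H3 makes a methyl group on C5. Energies and structures come from the neural network potential OrbMol v2; OrbMol v2 approximates ωB97M-V/def2-TZVPD, and a small network taught at this level on like steps corrected energies and geometries alike. All three points were treated as singlets.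

The forecaster was given the structures, the type of step, the method and a remark on the start, but no number. The forecaster judged that turning the alkene would cost part of the electron density the metal returns to it, and it added that cost to the barrier. It reasoned that the carbon monoxide ligands, as strong acceptors, left the hydride fairly mobile and the metal only moderately basic, which would make the hydrogen shift itself easy. It therefore expected a modest barrier, larger than for a pre-aligned alkene. It judged that the group on C5 would crowd the metal slightly and withdraw a little electron density without changing the picture much. For the saddle point it expected a tight arrangement of Co3, H3, C1 and C5, with Co3-H3 only modestly stretched and C1-H3 still long. It reasoned that the product, an unsaturated alkyl complex, would gain a strong metal-carbon bond and a carbon-hydrogen bond, and would likely keep some contact filling the vacant site. Because that product had lost the alkene hold and was crowded at a secondary carbon, it expected only mild exothermicity.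

The zero is the starting form, in gas-phase electronic energy. The path passes over a saddle point 8.2 kcal/mol above the start. The barrier comes from one starting conformer. The step ends 1.3 kcal/mol below its start, leaving 9.5 kcal/mol for the reverse step. For the barrier the forecast stood at 11.0 kcal/mol, 2.8 kcal/mol too high. The forecast of -6.0 kcal/mol for the end minus the start lay 4.7 kcal/mol too low.

The atoms Co3, H3, C1 and C5 form the core of the step, and the lengths among them follow. At the top C1-H3 is 1.71 Å, at the finish 1.17 Å. The guess of 1.70 Å for C1-H3 at the saddle point was 0.01 Å too short. Co3-H3 runs from 1.47 Å at the outset to 1.49 Å at the top and to 1.74 Å at the finish. The guess for Co3-H3 at the saddle point, 1.53 Å, proved 0.04 Å too long. At the outset Co3-C1 is 2.08 Å, at the top 2.14 Å, at the finish 2.21 Å. At the outset C5-C1 is 1.39 Å, at the top 1.39 Å, at the finish 1.50 Å. At the top Co3-C5 is 2.09 Å, at the finish 1.96 Å. At the top the angle Co3-H3-C1 comes to 83°. At the end H3 and C1 are held by Co3 in an agostic contact, which the drawing leaves out. The ligand carbon C4 enters the account as well. Co3-C4 is 1.84 Å at the outset, 1.78 Å at the top and 1.78 Å at the finish.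

The chlorophenyl and methyl groups on the thiophene ring keep their bonds from start to end. One arrangement of the ligands was computed. No other reactive group of the molecule was tested. Zero-point energy is not part of the electronic energies, while a hydrogen moves in this step. Just this one step of the cycle was computed. The calculation did not choose which carbon ends on cobalt; the drawing set it.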